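The groups on and next to the reacting atoms can be read from the drawn reaction, `N[C:1](O)=[CH2:7].C[CH:2](C)[CH3:8]>>C[C:2](C)=[CH2:8].N[CH:1](O)[CH3:7]`. What is called its class here: steps of two public data sets, computed anew, whose bonds form, break and change in order between the same elements and in the same pattern as this one's.

What is the first reactant? It is an alkene, `[CH2:7]=[C:1](N)O`, with two different groups on one carbon. C1 bears an amino group and a hydroxyl group and no hydrogen. Its double bond runs to C7, a methylene end that bears two hydrogens.

What is its partner? It is isobutane, `C[CH:2](C)[CH3:8]`, an alkane with no group other than methyl. C2 is its tertiary carbon and bears the hydrogen H2 and two methyl groups. C8 is the carbon of the third methyl group, and H8 is the one of its three hydrogens that takes part. The two reacting hydrogens therefore sit on neighbouring carbons.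

Which bonds to hydrogen change? H2-C2 breaks and H8-C8 breaks. C1-H2 forms and C7-H8 forms. H2 goes to the carbon bearing the amino and hydroxyl groups, and H8 goes to the methylene end.

What do the reacting atoms make at the saddle point? They form a ring of six atoms, running through C1, H2, C2, C8, H8 and C7.

What is new in the products? In isobutene, `[CH2:8]=[C:2](C)C`, C2-C8 rises to a double bond, and C8 is left with two hydrogens. In the other product, `[CH3:7][CH:1](N)O`, C1-C7 drops to a single bond. C1 now bears a hydrogen beside its amino and hydroxyl groups, and C7 is a methyl carbon.

Electronic energies in the gas phase, barriers from the separated molecules; both levels on geometries from B3LYP-D3(BJ)/def2-SVP. This step's barrier reads 58.5 kcal/mol at B3LYP/def2-SVP and 52.3 kcal/mol at B3LYP-D3(BJ)/def2-SVP, a move by -6.2 kcal/mol. Eight of ten of the 71 steps of its class computed alike show a move between -6.9 kcal/mol and -4.7 kcal/mol, with a median of -5.7 kcal/mol: this step lies inside that span. The barrier at B3LYP/def2-SVP with the class's median added came within 1.2 kcal/mol of the barrier at B3LYP-D3(BJ)/def2-SVP in eight of ten or more of these steps: allow for as much on a next step of the class. On this step itself 58.5 kcal/mol with the median added gives 52.8 kcal/mol, 0.5 kcal/mol from the 52.3 kcal/mol at B3LYP-D3(BJ)/def2-SVP: within that allowance; with nothing added the two barriers lie 6.2 kcal/mol apart; this step is itself among the 71 steps counted.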